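`CS[C:4](=[S:6])[O:8][C:1](C)(C)[CH2:2]COC(C)=O>>CS[C:4]([SH:6])=[O:8].CC(=O)OC[CH:2]=[C:1](C)C`

`CS[C:4](=[S:6])[O:8][C:1](C)(C)[CH2:2]CC#N>>CS[C:4]([SH:6])=[O:8].C[C:1](C)=[CH:2]CC#N`

The two reactions drawn here belong to one class: read from left to right, each is a Chugaev elimination.

The acetoxymethyl member and the cyanomethyl member share the same reacting end. Each starts from a xanthate: C4 carries a methylthio group, a double bond to S6 and a single bond to O8. O8 is bonded to C1, a tertiary carbon with two methyl groups. C1 is bonded to C2, a chain carbon with two hydrogens, one of them H2.

In both reactions the H2-C2 bond breaks, the H2-S6 bond forms and the C1-O8 bond breaks. C2-C1 rises to a double bond, O8-C4 rises to a double bond, and C4-S6 drops to a single bond. At the transition state the reacting atoms form a ring of six atoms: C1, C2, H2, S6, C4 and O8.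

The one group that is changed sits directly on C2, an atom that gives up H2. The acetoxymethyl member has a methylene bearing an acetate ester there, and the cyanomethyl member has a methylene bearing a cyano group.

Both reactions give `CS[C:4](=[O:8])[SH:6]`, in which C4 holds a carbonyl oxygen, the methylthio group and a thiol sulfur. The other products are the alkenes `CC(=O)OC[CH:2]=[C:1](C)C` and `C[C:1](C)=[CH:2]CC#N`, with the double bond between C1 and C2.

Each structure is the one optimised at B3LYP-D3(BJ)/def2-SVP, whatever the level of its energy; electronic energy and the gas phase apply to every barrier here; for either member a barrier is the height above the reactant at its lowest located minimum; two barriers that lie 1.0 kcal/mol or less apart count as too close to call.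

The acetoxymethyl member comes to a barrier of 24.9 kcal/mol at B3LYP/def2-SVP, the cyanomethyl member to one of 26.1 kcal/mol, a gap of 1.2 kcal/mol with the acetoxymethyl member as the lower.

At B3LYP-D3(BJ)/def2-SVP, the acetoxymethyl member has a barrier of 28.8 kcal/mol and the cyanomethyl member one of 28.7 kcal/mol: 0.1 kcal/mol apart, and so too close to call.

With the change of level the acetoxymethyl member's barrier moves by +3.9 kcal/mol and the cyanomethyl member's by +2.6 kcal/mol; the gap, the cyanomethyl member's barrier less the acetoxymethyl member's, goes from +1.2 kcal/mol to -0.1 kcal/mol: a move of 1.3 kcal/mol.

Among 119 counted pairs that 134 reactions of the class form, a barrier's move has a median size of 0.6 kcal/mol, a gap's move one of 1.2 kcal/mol, and eight of ten gaps move by no more than 2.2 kcal/mol; where the gap is called at B3LYP/def2-SVP, in 89 pairs, the order holds at B3LYP-D3(BJ)/def2-SVP in 65, turns in 2 and is too close to call in 22; this pair is one of those counted.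

When a further pair of the class is taken up, carry the gap over from B3LYP/def2-SVP to B3LYP-D3(BJ)/def2-SVP unchanged and allow 2.2 kcal/mol, which covers eight cases of ten; the barriers themselves move no further in this class: 0.6 kcal/mol in the median against 1.2 kcal/mol; these numbers are on the change of level alone, not on how true either level is.

Here the gap moves by 1.3 kcal/mol, which is within the allowance of 2.2 kcal/mol; the pair's order, called at B3LYP/def2-SVP, comes too close to call at B3LYP-D3(BJ)/def2-SVP.

How often such an estimate holds was counted on some computed cases of the class; for further cases it may hold less often.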